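I begin with what the forecaster had. It had the structures, the bonds that change, the level and the medium. It saw nothing of the calculation's numbers. What it saw, I can see too. I write the step down: `C[CH:6](N)[N:5]=[C:9]=N.C=[CH:2]C>>[H]/N=[C:9](\[NH:5][C:2](=C)C)[CH:6](C)N`. Here partner A is `C[CH:6](N)[N:5]=[C:9]=N`, which bears N5, C6 and C9, and partner B is `C=[CH:2]C`, which bears C2 and H2.

I read the drawing. C6 carries a methyl group and an amino group, and it sits on N5. C9 is the central carbon, between N5 and the terminal nitrogen. C2 carries a methyl group, H2 and a double bond to the methylene end. On the product side C6 sits on C9, and N5 carries both the former H2 and C2. So I commit to the list. C6-N5 breaks and C6-C9 forms. C2-H2 breaks. N5-H2 forms, and N5-C2 forms. N5-C9 drops to a single bond. That makes three bonds formed and two broken, all in the same step.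

Now the forecaster's reasoning. The forecaster reasoned that C2-H2 was strong and poorly polarised, and that loosening it would be costly. It reasoned that H2 would have to travel to N5 in a tight arrangement with poor overlap, since N5 was also bonding to C2. It argued that moving C6 within the same saddle point would add further cost. The forecaster concluded that all of this would fall on one barrier, and it guessed a figure for that barrier. The forecaster expected a late transition state because the shift of C6 and the reorganisation of the heavy atoms were so extensive. It expected C2-H2 to be substantially stretched there, and it expected N5-C2 to be well on the way to forming. The forecaster guessed a value for each of those two distances.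

Now I turn to what the calculation gives. Throughout, energies are given in electronic energy at M06-2X/def2-TZVP//B3LYP-D3(BJ)/def2-SVP in the gas phase, unless something else is named, and a barrier is counted from the separated molecules. For this step the calculation yields a barrier in electronic energy above the separated molecules at M06-2X/def2-TZVP//B3LYP-D3(BJ)/def2-SVP in the gas phase that comes to 76.0 kcal/mol. The blind forecast of 70.0 kcal/mol for the barrier in electronic energy above the separated molecules at M06-2X/def2-TZVP//B3LYP-D3(BJ)/def2-SVP in the gas phase was 6.0 kcal/mol too low.

Next, the geometry. I take the bond between the two partners. The product has an N5-C2 distance of 1.40 Å at the product end of the path, and the optimised saddle point has an N5-C2 distance of 2.18 Å at the transition state. The forecast of 1.85 Å for N5-C2 was 0.33 Å too short.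

Then the bond that H2 leaves. Here I have a C2-H2 distance of 1.10 Å at the reactant end of the path, and then a C2-H2 distance of 1.25 Å at the transition state. The forecast of 1.45 Å for C2-H2 was 0.20 Å too long.

The migrating carbon comes next. Its old bond shows a C6-N5 distance of 1.48 Å at the reactant end of the path, and then a C6-N5 distance of 2.32 Å at the transition state. Its new bond shows a C6-C9 distance of 1.62 Å, and then a C6-C9 distance of 1.54 Å at the product end of the path. The hydrogen's arrival shows an N5-H2 distance of 1.23 Å at the transition state, and then an N5-H2 distance of 1.01 Å at the product end of the path.

Lengths alone leave me short of a measure, so I turn to the electrons. The bond orders are of Wiberg's kind, in the IAO basis and the charges are IAO charges, at B3LYP-D3(BJ)/def2-SVP. The moving hydrogen has 0.13 e on H2 at the reactant end of the path, and then 0.23 e on H2 at the transition state. The carbon it leaves has -0.11 e on C2 at the reactant end of the path, and then 0.00 e on C2 at the transition state.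

How far has each bond come? I take the migration. C6-N5 has covered 94% of the way to its product bond order, and C6-C9 has covered 82% of the way to its product bond order. I take the hydrogen. C2-H2 has covered 51% of the way to its product bond order, and N5-H2 has covered 50% of the way to its product bond order. I take the link between the partners. N5-C2 has covered 36% of the way to its product bond order. As for the sequence, along the path C6-N5 changes before N5-C2, and along the path C6-C9 changes before N5-C2. Along the path the bonds change in one stage, with a synchronicity of 0.80 at the transition state. The several forming and breaking bonds have made 63% of their change in bond order on average at the transition state. The blind forecast that the transition state would be late holds: the saddle point is late.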